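Which bonds change in the step `N[C:3](=[CH2:1])[CH2:4][CH2:6][NH2:8]>>N[C:3]([CH3:1])=[CH2:4].[NH:8]=[CH2:6]`, and how high is its barrier? The reactant `[CH2:1]=[C:3](N)[CH2:4][CH2:6][NH2:8]` is an open chain of four carbons with two amino groups. C3 bears one amino group and a double bond to the methylene end C1; C3 is joined to the methylene carbon C4, C4 to the methylene carbon C6, and C6 to N8, the nitrogen of the other amino group. In this step a carbon-hydrogen bond forms, a carbon-carbon bond breaks, a hydrogen-nitrogen bond breaks, a carbon-carbon single bond becomes a double bond, a carbon-nitrogen single bond becomes a double bond and a carbon-carbon double bond becomes a single bond; the steps of its class, steps that start from one molecule, taken from two public data sets and computed anew, all share this pattern of bonds between the same elements. Of a structure only the changing bonds, and which of them have an atom in common, decide on membership; 10 non-hydrogen atoms is the largest member's size. N8 carries two hydrogens, and H8 is one of them. H8 passes from N8 to the methylene end: the N8-H8 bond breaks and C1-H8 forms. In the same step C6-C4 breaks, which parts the chain into two molecules between the two methylene carbons. C6-N8 rises to a double bond, C3-C4 rises to a double bond, and C1-C3 drops to a single bond. At the saddle point the reacting atoms form a ring of six atoms: H8, C1, C3, C4, C6 and N8. The products are `[CH2:4]=[C:3]([CH3:1])N`, where C1 now bears three hydrogens as a methyl group and C4 is a methylene end, and `[CH2:6]=[NH:8]`, where C6 bears two hydrogens and N8 one. The geometries come from B3LYP-D3(BJ)/def2-SVP; the barriers, electronic energies in the gas phase, count from the minimum at the reactant end of the path. This step's barrier is 41.5 kcal/mol at B3LYP/def2-SVP and 40.9 kcal/mol at B3LYP-D3(BJ)/def2-SVP: it moves by -0.6 kcal/mol. The 62 steps of its class computed alike show -0.8 kcal/mol in the median for that change, eight of ten between -1.5 kcal/mol and -0.2 kcal/mol: this step lies inside that span. The barrier at B3LYP-D3(BJ)/def2-SVP of a next step computed alike is estimated by its barrier at B3LYP/def2-SVP with the class's median added, give or take 0.7 kcal/mol: eight of ten or more of the counted steps lay inside. This step's own barriers, 41.5 kcal/mol at B3LYP/def2-SVP and 40.9 kcal/mol at B3LYP-D3(BJ)/def2-SVP, differ by 0.6 kcal/mol; with the median added the sum reads 40.7 kcal/mol and misses by 0.2 kcal/mol: within the allowance. This step is one of the 62 steps counted.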